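`C[C:1](=[O:7])[N-:6][N+:5]#[C:8]c1ccccn1`

The bonds at issue are C8-O7, N6-C1, C8-N5 and C1-O7, and all four can be read from the labelled reaction `C[C:1](=[O:7])[N-:6][N+:5]#[C:8]c1ccccn1>>C[c:1]1[o:7][c:8](-c2ccccn2)[n:5][n:6]1`. The step drawn here, read from left to right, is a ring closure of an N-acyl nitrile imine to a 1,3,4-oxadiazole.

The reactant is a neutral molecule drawn with two formal charges: a negative charge on N6 and a positive charge on N5. Its reacting atoms form an open chain, in the sequence O7, C1, N6, N5, C8. C1 is the carbonyl carbon of an acetyl group: it bears a methyl group, a double bond to O7 and a single bond to N6. N6 carries no hydrogen and links C1 to N5. N5 has a triple bond to C8. The one other neighbour of C8 is a pyridine ring, joined through the ring carbon next to the pyridine nitrogen. That nitrogen carries no label, and the methyl group and the pyridine ring are drawn alike on both sides of the arrow.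

O7 and C8 stand at the two ends of the chain, so C8-O7 is the one bond that forms, and it closes the ring. No bond breaks; the other three stay in place and change in order. C1-O7 drops to a single bond. N6-C1 rises to a double bond. C8-N5, triple in the reactant, is a double bond when the product is drawn with localised bonds. N5 and N6 remain joined to each other.

The product has a new five-membered ring of one oxygen, two nitrogens and two carbons, and neither formal charge remains.

Electronic energies in the gas phase, barriers from the reactant at its lowest located minimum; both levels on geometries from B3LYP-D3(BJ)/def2-SVP. -0.1 kcal/mol: by so much this step's barrier moves from B3LYP-D3(BJ)/def2-SVP, 6.4 kcal/mol, to B3LYP-D3(BJ)/def2-TZVP, 6.3 kcal/mol. Among the 97 steps of its class computed alike the median move is -0.2 kcal/mol; between -0.9 kcal/mol and -0.1 kcal/mol lie eight of ten: this step lies at the upper edge of that span. Between B3LYP-D3(BJ)/def2-SVP and B3LYP-D3(BJ)/def2-TZVP the class's median move is small, -0.2 kcal/mol: on a next step of this class computed alike it is the allowance that counts: 0.7 kcal/mol around the barrier at B3LYP-D3(BJ)/def2-SVP with the median added, as in eight of ten or more of these steps. This step's own sum, 6.2 kcal/mol, misses its barrier at B3LYP-D3(BJ)/def2-TZVP by 0.1 kcal/mol: within the allowance; without the median added the miss is 0.1 kcal/mol; this step is itself among the 97 steps counted.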